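You are looking at a methyl group on one ring nitrogen and a pentafluorophenyl group on the ring carbon: `C[n:2]1[n:8][n:5][c:9](-c2c(F)c(F)c(F)c(F)c2F)[n:1]1>>C[N-:2][N+:1]#[C:9]c1c(F)c(F)c(F)c(F)c1F.[N:8]#[N:5]`. The step drawn here, read from left to right, is a loss of dinitrogen from a 2,5-disubstituted tetrazole to a nitrile imine.

What exactly is the reactant? It is `C[n:2]1[n:8][n:5][c:9](-c2c(F)c(F)c(F)c(F)c2F)[n:1]1`, a ring of five atoms: four nitrogens and one carbon. Walk round it with the labels. N2 bears the methyl group, and its ring neighbours are N8 and N1. C9 bears the pentafluorophenyl group, and its ring neighbours are N5 and N1. N1 bears no substituent and stands between the two substituted atoms. N8 and N5 bear no substituent either; they are bonded to each other and make up the remaining side of the ring. And the aryl ring? Each of its carbons bears a fluorine, apart from the carbon joined to C9, which gives five fluorines in all. The three methyl hydrogens are the only hydrogens in the molecule.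

Which bonds break? Two of them: C9-N5 and N2-N8. These are the two ring bonds that link N8 and N5 to the rest of the molecule. Breaking them opens the ring and releases N8 and N5 as one molecule, `[N:8]#[N:5]`, in which N8-N5 rises to a triple bond. Does any bond form between atoms that were apart in the reactant? No: every bond in the products joins atoms that were already neighbours.

What is new in the other product, `C[N-:2][N+:1]#[C:9]c1c(F)c(F)c(F)c(F)c1F`? It is an open chain, and C9-N1 rises to a triple bond in it. N1 now bears a formal positive charge, and N2 bears a formal negative charge.

B3LYP-D3(BJ)/def2-SVP for energies, geometries and harmonic frequencies alike, an ideal gas at 298.15 K and 1 atm; in this class one molecule passes through the saddle point, and barriers count from the reactant at its lowest located minimum. From electronic to Gibbs free energy a barrier adds three changes: zero-point energy, thermal enthalpy, and entropy times minus the temperature. A correction of -4.4 kcal/mol leads from 42.2 kcal/mol in electronic energy to 37.8 kcal/mol in free energy. By itself the entropy term is -1.4 kcal/mol: on one molecule's way to the saddle point, translation and nearly all rotation stay as they were. 197 reactions of the class are counted: their median correction is -4.7 kcal/mol, and four of five run from -5.0 kcal/mol to -4.1 kcal/mol; here it lies inside that range. Taking 4.7 kcal/mol off the electronic barrier of each of these reactions gave the one in free energy to within 0.6 kcal/mol in at least four cases in five: the margin to keep. 42.2 kcal/mol less 4.7 kcal/mol leaves 37.5 kcal/mol; computed: 37.8 kcal/mol; the gap, 0.3 kcal/mol, lies inside the margin.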